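`[H]/[N:5]=[CH:6]\C.O[C:4](O)=[O:2]`

Four atoms carry all the change in this step: C6, N5, O2 and C4 form a ring of four atoms at the saddle point. The imine `[H]/[N:5]=[CH:6]\C` brings the double bond between C6 and N5. Carbonic acid, `O[C:4](O)=[O:2]`, brings the double bond between C4 and O2. The two double bonds lie side by side, carbon against carbon and nitrogen against oxygen. C6-C4 forms and N5-O2 forms. C6-N5 drops to a single bond, and C4-O2 drops to a single bond. What comes out is `C[C@@H:6]1[NH:5][O:2][C:4]1(O)O`, in which C4 still holds both of its hydroxyl groups and C6 keeps its methyl group.

As a chemist who makes things, I read a barrier as a number tied to the method that produced it. The saddle point and the minima on both sides of it were optimised at B3LYP-D3(BJ)/def2-SVP, and the other two levels are single points on those structures. How high is the climb from the two free molecules to this saddle point? What does each of the other levels make of it?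

The convention comes before any energy: barriers are counted from the separated molecules; unless something else is named they are given in electronic energy, in the gas phase, at B3LYP-D3(BJ)/def2-SVP. For the levels side by side, on the geometries optimised at B3LYP-D3(BJ)/def2-SVP, the saddle point's and those of the minima on both sides, the barrier in electronic energy above the separated molecules in the gas phase comes to 87.1 kcal/mol at B3LYP-D3(BJ)/def2-SVP, 91.8 kcal/mol at B3LYP/def2-SVP and 91.1 kcal/mol at ωB97M-V/def2-TZVP.

Now the differences against the level of the geometries, taken in the same order. With the plain version of the same method, going from B3LYP-D3(BJ)/def2-SVP to B3LYP/def2-SVP//B3LYP-D3(BJ)/def2-SVP, in electronic energy in the gas phase, raises the barrier, counted from the separated molecules, by 4.7 kcal/mol. For the remaining level, going from B3LYP-D3(BJ)/def2-SVP to ωB97M-V/def2-TZVP//B3LYP-D3(BJ)/def2-SVP, in electronic energy in the gas phase, raises the barrier, counted from the separated molecules, by 3.9 kcal/mol.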